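The step is drawn as `[CH:8]#[N+:9][S-:4].C[CH:6]=[CH2:5]>>C[C@@H:6]1[S:4][N:9]=[CH:8][CH2:5]1`. As drawn, from left to right, this step is a 1,3-dipolar cycloaddition of a nitrile sulfide to an alkene. In the nitrile sulfide `[CH:8]#[N+:9][S-:4]`, C8 carries a single hydrogen and a triple bond to N9, which bears a formal positive charge; S4 stands at the other end, attached to N9, with a formal negative charge. The alkene `C[CH:6]=[CH2:5]` is propene: C5 is a methylene end, and C6 carries one hydrogen and a methyl group. The product `C[C@@H:6]1[S:4][N:9]=[CH:8][CH2:5]1` is a five-membered ring of one sulfur, one nitrogen and three carbons, uncharged as drawn. C8-C5 forms, joining the methylene end to the carbon that bears the hydrogen of the nitrile sulfide. S4-C6 forms, placing sulfur on the methyl-bearing carbon, a stereocentre as drawn. C5-C6 drops to a single bond and C8-N9 drops to a double bond, and the formal charges on N9 and S4 are gone. Both levels are run on one set of geometries, from B3LYP-D3(BJ)/def2-SVP; electronic energies in the gas phase are used throughout; each reaction energy is taken between the separate, relaxed molecules of the two sides. The reaction energy of this step is -41.3 kcal/mol at B3LYP/def2-SVP, -47.4 kcal/mol at B3LYP-D3(BJ)/def2-SVP, a shift of -6.1 kcal/mol. In this class, with 792 steps counted, the median shift is -10.1 kcal/mol and eight of ten fall between -11.9 kcal/mol and -8.1 kcal/mol; this step, one of those counted, lies over that span. Given a further step of the class, the class's rule gives that step's reaction energy at B3LYP-D3(BJ)/def2-SVP as the one at B3LYP/def2-SVP less 10.1 kcal/mol; 2.0 kcal/mol is the margin, that span's farthest reach from its median; the margin tells how well the one level can stand in for the other in this class, not how accurate either is. Worked on this step, -41.3 kcal/mol less 10.1 kcal/mol makes -51.4 kcal/mol, against -47.4 kcal/mol at B3LYP-D3(BJ)/def2-SVP, 4.0 kcal/mol away, outside the margin.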